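`O=[C:3]1[O:8][C@@H:6]2[CH:10]=[CH:1][C@@:4]1(F)[C:7](c1ccc(C(F)(F)F)cc1)=[CH:5]2`

Look at the two bridgeheads of this bicycle. C4 carries a fluorine and is bonded to the lactone carbonyl carbon C3. C6 carries a hydrogen and is bonded to the ring oxygen O8. Three two-atom bridges join these two carbons: C3 and O8, C1 and C10, C7 and C5. The carbons C1 and C10 share a double bond, and so do C7 and C5. Right beside the fluorine-bearing bridgehead, C7 carries a phenyl ring with a trifluoromethyl group in the para position.

The step as drawn is `O=[C:3]1[O:8][C@@H:6]2[CH:10]=[CH:1][C@@:4]1(F)[C:7](c1ccc(C(F)(F)F)cc1)=[CH:5]2>>O=[C:3]=[O:8].FC(F)(F)c1ccc(-[c:7]2[c:4](F)[cH:1][cH:10][cH:6][cH:5]2)cc1`. The step drawn here, read from left to right, is a retro-Diels-Alder loss of carbon dioxide from the bicyclic adduct of a 2-pyrone and an alkyne. Two bonds break, C4-C3 and C6-O8, and O8-C3 rises to a double bond in the carbon dioxide that leaves. The six remaining carbons end up in a benzene ring, with the fluorine and the aryl group on neighbouring carbons.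

How hard should this be, and how much energy should it give back? The forecaster reasoned that the fluorine on C4 would steady the partial positive charge at a carbon losing its bond to a carbonyl carbon, but probably had the polarity backwards: when carbon dioxide leaves, positive charge normally builds at the carbon losing its bond to oxygen, here C6. It reasoned that the aryl group on C7 would extend conjugation into the forming ring and steady the transition state. The forecaster judged that heating at moderate temperature should be enough to reach the transition state. The forecaster argued that carbon dioxide with its two strong carbon-oxygen double bonds and the gain of a full benzene ring should make the step run downhill.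

Now for the numbers. Energies are given in electronic energy at ωB97M-V/def2-TZVP//B3LYP-D3(BJ)/def2-SVP in the gas phase, unless something else is named, and a barrier is counted from the reactant at its lowest located minimum. For the saddle point on the way to the two products, the calculation gives a barrier of 17.3 kcal/mol in electronic energy above the reactant at its lowest located minimum at ωB97M-V/def2-TZVP//B3LYP-D3(BJ)/def2-SVP in the gas phase. The blind forecast of 27.0 kcal/mol for the barrier in electronic energy above the reactant at its lowest located minimum at ωB97M-V/def2-TZVP//B3LYP-D3(BJ)/def2-SVP in the gas phase came out 9.7 kcal/mol too high.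

Does the number depend on the method? On the geometries optimised at B3LYP-D3(BJ)/def2-SVP, the saddle point's and those of the minima on both sides, the barrier in electronic energy above the reactant at its lowest located minimum in the gas phase comes to 12.4 kcal/mol at B3LYP-D3(BJ)/def2-SVP, 18.4 kcal/mol at M06-2X/6-31G(d), 17.7 kcal/mol at M06-2X/def2-TZVP, 17.5 kcal/mol at ωB97X-D/def2-SVP and 17.3 kcal/mol at ωB97M-V/def2-TZVP. Each of the other levels can also be set against the one that produced the geometries. Set against B3LYP-D3(BJ)/def2-SVP, M06-2X/6-31G(d)//B3LYP-D3(BJ)/def2-SVP raises the barrier, counted from the reactant at its lowest located minimum, by 6.0 kcal/mol, both in electronic energy in the gas phase. Next, set against B3LYP-D3(BJ)/def2-SVP, M06-2X/def2-TZVP//B3LYP-D3(BJ)/def2-SVP raises the barrier, counted from the reactant at its lowest located minimum, by 5.3 kcal/mol, both in electronic energy in the gas phase. Lastly, set against B3LYP-D3(BJ)/def2-SVP, ωB97X-D/def2-SVP//B3LYP-D3(BJ)/def2-SVP raises the barrier, counted from the reactant at its lowest located minimum, by 5.1 kcal/mol, both in electronic energy in the gas phase.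

Where the step leads is the last question. The path ends with a reaction energy in electronic energy between the minima at the two ends of the path at ωB97M-V/def2-TZVP//B3LYP-D3(BJ)/def2-SVP in the gas phase that comes to -50.5 kcal/mol. The geometry's own level has a reaction energy in electronic energy between the minima at the two ends of the path at B3LYP-D3(BJ)/def2-SVP in the gas phase that comes to -55.9 kcal/mol. The two products show a reaction energy in electronic energy between the separate, relaxed molecules of the two sides at ωB97M-V/def2-TZVP//B3LYP-D3(BJ)/def2-SVP in the gas phase that comes to -47.2 kcal/mol. The blind forecast of -44.0 kcal/mol for the reaction energy in electronic energy between the separate, relaxed molecules of the two sides at ωB97M-V/def2-TZVP//B3LYP-D3(BJ)/def2-SVP in the gas phase came out 3.2 kcal/mol too high.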